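Notes to self on a forecast for a five-ring closure, checked against the calculation.

The forecaster pictured this at first sight as a dipole adding across an alkene to close a ring of five atoms. The whole step, with labels, is `[CH:9]#[N+:1][NH-:2].C/[CH:7]=[CH:6]/C=O>>C[C@H:7]1[NH:2][N:1]=[CH:9][C@@H:6]1C=O`. Reading the drawing: C9 and N2 are the two ends of the three-atom unit, with N1 between them. C7 bears the methyl group and C6 bears the aldehyde group. The new bonds are C9-C6 and N2-C7, and the product is a five-membered ring holding both nitrogens.

How the forecast went. The forecaster reasoned that the three-atom unit would act as a strong nucleophile and the enal as a strong electrophile. It reasoned that the orbital gap should then be small and that the barrier should be low, even with the cost of organising two molecules into a cyclic array counted in. On the geometry, the forecaster thought that C9 would be the more nucleophilic end of the dipole and, mistakenly, that C6 would gain from standing next to the aldehyde group, which in fact makes C7 the electrophilic end of the alkene. The forecaster argued that the methyl group on C7 should hold back the closure by nitrogen. It therefore expected the carbon-carbon contact to be the tighter of the two and the nitrogen-carbon contact to be noticeably longer. With both contacts still long and the dipole only mildly bent, the forecaster concluded that the saddle point should lie on the reactant side of the path. It thought that this would go with a low barrier and a strongly exergonic ring closure.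

Now the calculation, starting with names, which I need for everything below: partner A is `[CH:9]#[N+:1][NH-:2]`, which bears N1, N2 and C9, and partner B is `C/[CH:7]=[CH:6]/C=O`, which bears C6 and C7. The reacting atoms form a ring of five atoms at the transition state, and the aldehyde's carbonyl group is given as s-trans to the reacting double bond beside it.

Geometry comes before energy. For the carbon-carbon contact the optimised saddle point has C9-C6 measuring 2.35 Å at the transition state. The forecast of 2.20 Å for C9-C6 came out 0.15 Å too short, which counts as a hit. The other contact comes out as N2-C7 measuring 2.30 Å. On the nitrogen side, the forecast of 2.45 Å for N2-C7 came out 0.15 Å too long, which counts as a hit. For scale, the finished ring has C9-C6 measuring 1.52 Å at the product end of the path and N2-C7 measuring 1.48 Å.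

How far have the bonds come? A definition is needed here: by bond order is meant the Wiberg bond order in the IAO basis, by charge the IAO charge, at B3LYP-D3(BJ)/def2-SVP. In those terms, C9-C6 has made 24% of its change in bond order at the transition state, and N2-C7 has made 27% of its change in bond order. Side by side, the bond order of C9-C6 at the transition state, 0.23, and that of N2-C7, 0.26, are about the same. Also worth noting for later: on average the two forming bonds stand at 25% of their change in bond order at the transition state, and the calculation assigns a synchronicity of 0.93 at the transition state. Where the saddle point lies on the path: the blind forecast that the transition state would be early holds: this is an early transition state.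

A look at the orbitals, to have it in the notes: the gap from the HOMO of partner B to the LUMO of partner A at B3LYP-D3(BJ)/def2-SVP, 6.2 eV, is larger than the gap from the HOMO of partner A to the LUMO of partner B at B3LYP-D3(BJ)/def2-SVP, 4.9 eV. As for charge, partner A has given up 0.07 e of charge at the transition state.

Energies. Convention for what comes next: energies are given in free energy (harmonic, 1 atm) at ωB97M-V/def2-TZVP//B3LYP-D3(BJ)/def2-SVP in the gas phase, unless something else is named, and a barrier is counted from the complex of the two partners. The ring closure comes with a -49.7 kcal/mol reaction energy in free energy (harmonic, 1 atm) between the minima at the two ends of the path at ωB97M-V/def2-TZVP//B3LYP-D3(BJ)/def2-SVP in the gas phase. I also want the split of the electronic barrier written down: the 11.8 kcal/mol of electronic energy to distort partner A, the 4.7 kcal/mol of electronic energy to distort partner B and the electronic interaction energy of -13.6 kcal/mol between them add up to the barrier of 2.9 kcal/mol in electronic energy above the separated molecules at B3LYP-D3(BJ)/def2-SVP in the gas phase. The number to remember for the climb itself is a 14.0 kcal/mol barrier in free energy (harmonic, 1 atm) above the complex of the two partners at ωB97M-V/def2-TZVP//B3LYP-D3(BJ)/def2-SVP in the gas phase. The blind forecast of 13.0 kcal/mol for the barrier in free energy (harmonic, 1 atm) above the complex of the two partners at ωB97M-V/def2-TZVP//B3LYP-D3(BJ)/def2-SVP in the gas phase came out 1.0 kcal/mol too low, which counts as a hit.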